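The bonds to be made and broken are read from the reaction as drawn: `C[C@@:9]1(c2ncco2)[CH:2]=[CH:6][CH2:3][S:1]1(=O)=O>>C/[C:9](c1ncco1)=[CH:2]/[CH:6]=[CH2:3].O=[S:1]=O`. As drawn, from left to right, this step is a cheletropic loss of sulfur dioxide from a 3-sulfolene to a diene.

The reactant `C[C@@:9]1(c2ncco2)[CH:2]=[CH:6][CH2:3][S:1]1(=O)=O` is a five-membered ring of four carbon atoms and one sulfur atom. Going round it from the sulfur, the ring runs S1, C9, C2, C6, C3 and back to S1. S1 carries two oxygen atoms, each drawn with a double bond, and both stay on it throughout the step. C2 and C6 are joined by the one carbon-carbon double bond of the ring, and each carries one hydrogen. C3 is a methylene group between C6 and S1. C9 stands on the other side of the sulfur and carries no hydrogen: its two substituents are a methyl group and an oxazole ring, attached through the oxazole carbon that lies between the ring nitrogen and the ring oxygen. C9 is also the one stereocentre of the reactant as drawn.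

Two bonds break in this step, C9-S1 and C3-S1, and both are bonds to the same sulfur atom. No bond forms between atoms that are unbonded in the reactant. The four ring carbons stay linked as a chain, C9, C2, C6, C3, and the remaining changes lie within that chain. C9-C2 rises to a double bond. C6-C3 rises to a double bond. C2-C6 drops to a single bond.

The chain leaves as the open diene `[CH2:3]=[CH:6]/[CH:2]=[C:9](/C)c1ncco1`, and the sulfur leaves with both of its oxygen atoms as sulfur dioxide, `O=S=O`. In the diene, C3 is a methylene end, and C9 is a doubly bonded carbon at the other end that still bears the methyl group and the oxazole ring; it is no longer a stereocentre. The two carbon atoms bonded to sulfur in the reactant differ as drawn: C9 bears the methyl group and the oxazole ring, while C3 bears two hydrogens. Their neighbours C2 and C6 bear one hydrogen each, in the reactant and in the diene alike.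

A bond's progress is the share made of its change in Wiberg bond order from end to end of the path; the energies, electronic, in the gas phase, at B3LYP-D3(BJ)/def2-SVP, count from the minimum at the reactant end of the path. The barrier comes to 17.5 kcal/mol, the reaction energy to -1.6 kcal/mol. At the saddle point C9-S1 measures 2.51 Å (bond order 0.22) and C3-S1 measures 2.23 Å (bond order 0.40). The 408 steps of its class, computed alike, have a median of 54% for how far the two breaking bonds have come at the saddle point, and eight of ten lie between 50% and 58%; here it is 58% on the mean: this step lies at the upper edge of that span, within a point of its end. Cut in two at their median reaction energy, +1.1 kcal/mol, these steps stand so: the half with the lower reaction energies has its saddle points at a median of 54%, the other half at 55%: within a point of each other: in this class the two halves do not part; this step is of the half with the lower reaction energies. The 87 classes computed alike, cut in three by their median reaction energies: in the most downhill third (-107.9 kcal/mol to -31.5 kcal/mol) the classes' saddle points lie at a median of 27%, in the middle third at 39%, in the third at the uphill end (-9.5 kcal/mol to +39.7 kcal/mol) at 51%; this step's class, at +1.1 kcal/mol, is of the last third; for related steps textbooks know this direction, the more downhill the earlier the saddle point, as the Hammond postulate. A next step of this step's class has 4 points to allow for around the class's median: eight of ten or more of its steps keep within that. On the same geometries the more reliable ωB97M-V/def2-TZVP gives this step a barrier of 32.7 kcal/mol and a reaction energy of +12.4 kcal/mol. In electronic energy the step is therefore uphill, not downhill. At ωB97M-V/def2-TZVP the median reaction energy for this step's class would be about +14 kcal/mol in place of +1.1 kcal/mol.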